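How does the azide group on this fluorinated compound turn into a fused ring, and how high is the climb on the way?

Let us take it slowly and start at the reactant end of the path, with the whole change as drawn: `Fc1cccc(-c2cn[c:6]([N:2]=[N+:3]=[N-:7])[n:4]c2)c1>>Fc1cccc(-c2cn[c:6]3[n:2][n:3][n:7][n:4]3c2)c1`.

As drawn, from left to right, this step is an azide-tetrazole ring closure.

Look at the left-hand side. There is a six-membered ring with two nitrogen atoms in it, and one of these is N4. N4 is bonded to C6, and C6 carries the azide group, a chain of three nitrogens. N2 is attached to C6, N3 stands in the middle with a formal plus charge, and N7 stands at the end of the chain with a formal minus charge. On the ring carbon across from C6 hangs a phenyl ring with one fluorine on it.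

Now the right-hand side. The chain is gone, and a new ring is closed through C6, N2, N3, N7 and N4. As drawn, the molecule now holds a six-membered ring fused to a five-membered ring with four nitrogens in it. The formal charges of the left-hand side are gone as well. Nothing leaves and nothing comes in: the atoms on the two sides are the same.

Compare the two sides and one new bond stands out: N4-N7 forms. The end of the chain and the ring nitrogen are the two atoms that meet. Two further bonds also change in the calculation, C6-N2 and N3-N7.

That leaves three things open. How high does the transition state stand? Where does it lie in the stretch of the path in which the bonds change? And does the path pass through anything on the way, or does it run straight across?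

A word on the numbers: energies are given in electronic energy at B3LYP-D3(BJ)/def2-SVP in the gas phase, unless something else is named, and a barrier is counted from the minimum at the reactant end of the path. The bond orders are of Wiberg's kind, in the IAO basis.

The place to watch is the gap between N4 and N7. At 1% of the stretch of the path in which the bonds change the electronic energy at B3LYP-D3(BJ)/def2-SVP in the gas phase is 17.1 kcal/mol above the minimum at the reactant end of the path, with N4-N7 at 2.40 Å (bond order 0.09).

Next, go to the transition state itself. The transition state lies at 49% of the stretch of the path in which the bonds change. Judged by how far the bond changes have come, the transition state is early. Look at the same gap there: at 49% of the stretch of the path in which the bonds change the electronic energy at B3LYP-D3(BJ)/def2-SVP in the gas phase is 25.0 kcal/mol above the minimum at the reactant end of the path, with N4-N7 at 1.93 Å (bond order 0.48).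

How high is that? The climb comes out as a 25.0 kcal/mol barrier in electronic energy above the minimum at the reactant end of the path at B3LYP-D3(BJ)/def2-SVP in the gas phase. Beside it stands a 24.1 kcal/mol barrier in electronic energy above the minimum at the reactant end of the path at ωB97M-V/def2-TZVP//B3LYP-D3(BJ)/def2-SVP in the gas phase.

As for the shape of the route, the path runs in one stage.

Beyond the transition state, keep your eye on the new bond. At which place on the path has it gone halfway? N4-N7 is half changed at 59% of the stretch of the path in which the bonds change.

Then look at those two atoms once more, toward the close of the stretch. At 96% of the stretch of the path in which the bonds change the electronic energy at B3LYP-D3(BJ)/def2-SVP in the gas phase is 11.5 kcal/mol above the minimum at the reactant end of the path, with N4-N7 at 1.44 Å (bond order 1.09). At 96% of that stretch the path is not yet at its end: the energy there lies 5.0 kcal/mol above the minimum at the product end of the path. The step has a reaction energy in electronic energy between the minima at the two ends of the path at B3LYP-D3(BJ)/def2-SVP in the gas phase that comes to 6.5 kcal/mol.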